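Question: for the addition of `N[C-]=[N+]=O` to `CC=O`, follow the changing bonds along the computed path and say where the transition state lies, in what order the bonds change, and how high the barrier is.

Answer. The labelled reaction is `[NH2:3][C-:6]=[N+:5]=[O:7].C[CH:2]=[O:4]>>[H]/[N:3]=[C:6](\[N:5]=[O:7])[CH:2](C)[OH:4]`. In the first reactant, C6 carries a formal negative charge. It has an amino group, N3 with H3 on it, on one side, and on the other side N5, which carries a formal positive charge and is bonded to the terminal oxygen O7. In the second reactant, C2 is a carbonyl carbon: it bears a methyl group and one hydrogen, and it is doubly bonded to O4. The product, `[H]/[N:3]=[C:6](\[N:5]=[O:7])[CH:2](C)[OH:4]`, has C6 joined to C2, and the former H3 now sits on O4. Reading the two sides against each other gives the list of events. C2-C6 forms. O4-H3 forms. N3-H3 breaks. C2-O4 drops to a single bond, C6-N3 rises to a double bond, and C6-N5 drops to a single bond. The atoms C6, C2, O4, H3 and N3 make up a ring of five at the transition state, while the change at N5 and O7 lies outside that ring.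

Three things are open. Does the hydrogen move while the carbon-carbon bond is being made, or at another time? Where on the path does the transition state lie? How high is the barrier?

Two conventions are needed for the walk along the path. On the energies, the level is B3LYP-D3(BJ)/def2-SVP in the gas phase and the energies are given in electronic energy, unless something else is named; a barrier is counted from the complex of the two partners. On the bonds, by bond order is meant the Wiberg bond order in the IAO basis.

The place to look at on the reactant side is the gap between the two carbons, set against the position of H3 between its two heteroatoms. There, 26% into the stretch of the path in which the bonds change, the electronic energy at B3LYP-D3(BJ)/def2-SVP in the gas phase stands at 21.0 kcal/mol above the complex of the two partners; C2-C6 is 2.01 Å long (bond order 0.30), O4-H3 is 1.78 Å long (0.08), N3-H3 is 1.03 Å long (0.80).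

Next comes the top of the path. As for its position, the transition state lies at 59% of the stretch of the path in which the bonds change. The climb to it comes out as a 27.5 kcal/mol barrier in electronic energy above the complex of the two partners at B3LYP-D3(BJ)/def2-SVP in the gas phase. A second energy evaluation on the same geometries yields a 27.0 kcal/mol barrier in electronic energy above the complex of the two partners at ωB97M-V/def2-TZVP//B3LYP-D3(BJ)/def2-SVP in the gas phase.

Beyond the top, the atom to watch is H3: on which of its two neighbours does it now sit, and what is the state of the carbon-carbon bond beside it? In the calculation, 76% into the stretch of the path in which the bonds change, the electronic energy at B3LYP-D3(BJ)/def2-SVP in the gas phase stands at 15.1 kcal/mol above the complex of the two partners; C2-C6 is 1.64 Å long (bond order 0.83), O4-H3 is 1.03 Å long (0.65), N3-H3 is 1.50 Å long (0.22).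

What remains is the sequence of events. For the two bonds to the hydrogen, along the path O4-H3 and N3-H3 change together. Relative to the carbon-carbon bond, along the path C2-C6 changes before N3-H3.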